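`O=[C:1]1[CH2:4][C@H:8](c2ccc(Br)cc2)[CH2:7]1`

The drawn reactant is a four-membered ring. C1 carries the carbonyl oxygen and is bonded to the two methylene carbons C4 and C7. C8 stands opposite C1, is bonded to C4 and C7, and carries one hydrogen and a phenyl ring with bromine in the para position. The step as drawn is `O=[C:1]1[CH2:4][C@H:8](c2ccc(Br)cc2)[CH2:7]1>>O=[C:1]=[CH2:4].Brc1ccc([CH:8]=[CH2:7])cc1`. The step drawn here, read from left to right, is a [2+2] cycloreversion of a cyclobutanone to a ketene and an alkene. The drawn structures show which bonds change: C4-C8 and C7-C1 break, C4-C1 rises to a double bond, and C8-C7 rises to a double bond. C1 and C4 end up in the ketene with the oxygen, while C7 and C8 end up in the alkene with the aryl ring.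

One saddle point lies between these two ends. How high is it? What number does it take in each kind of energy, at each method and in each surrounding medium?

As the common convention for this text, barriers are counted from the reactant at its lowest located minimum; unless something else is named they are given in electronic energy, in the gas phase, at ωB97M-V/def2-TZVP//B3LYP-D3(BJ)/def2-SVP. On this footing, the calculation places the step at a barrier of 48.7 kcal/mol in electronic energy above the reactant at its lowest located minimum at ωB97M-V/def2-TZVP//B3LYP-D3(BJ)/def2-SVP in the gas phase.

Zero-point energy is the first addition to the bare electronic energy. With it, the step has a barrier of 46.7 kcal/mol in electronic energy with zero-point energy above the reactant at its lowest located minimum at ωB97M-V/def2-TZVP//B3LYP-D3(BJ)/def2-SVP in the gas phase. The enthalpy of activation is the difference in heat content between the saddle point and the reactant, with zero-point and thermal contributions included. The next entry for the step is a barrier of 46.8 kcal/mol in enthalpy above the reactant at its lowest located minimum at ωB97M-V/def2-TZVP//B3LYP-D3(BJ)/def2-SVP in the gas phase. Free energy is the kind after that. In harmonic form, the step has a barrier of 47.2 kcal/mol in free energy (harmonic, 1 atm) above the reactant at its lowest located minimum at ωB97M-V/def2-TZVP//B3LYP-D3(BJ)/def2-SVP in the gas phase. The low modes can also be given a treatment of their own, and the step then has a barrier of 46.7 kcal/mol in free energy (low modes after Grimme, 1 atm) above the reactant at its lowest located minimum at ωB97M-V/def2-TZVP//B3LYP-D3(BJ)/def2-SVP in the gas phase. The standard state is the last choice among the kinds of energy. The harmonic treatment then gives a barrier of 47.2 kcal/mol in free energy (harmonic, 1 M) above the reactant at its lowest located minimum at ωB97M-V/def2-TZVP//B3LYP-D3(BJ)/def2-SVP in the gas phase. The treatment of the low modes gives a barrier of 46.7 kcal/mol in free energy (low modes after Grimme, 1 M) above the reactant at its lowest located minimum at ωB97M-V/def2-TZVP//B3LYP-D3(BJ)/def2-SVP in the gas phase.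

The next variation keeps the structures and replaces the method. Keeping the structures of the saddle point and of the minima on both sides as B3LYP-D3(BJ)/def2-SVP gave them, the barrier in electronic energy above the reactant at its lowest located minimum in the gas phase is 39.6 kcal/mol at B3LYP-D3(BJ)/def2-SVP, 45.4 kcal/mol at M06-2X/def2-TZVP, 43.4 kcal/mol at PBE0-D3(BJ)/def2-TZVP, 48.2 kcal/mol at ωB97X-D/def2-TZVP and 48.7 kcal/mol at ωB97M-V/def2-TZVP. Each method can also be placed beside the one that produced the geometries. Taking them singly, set against B3LYP-D3(BJ)/def2-SVP, M06-2X/def2-TZVP//B3LYP-D3(BJ)/def2-SVP raises the barrier, counted from the reactant at its lowest located minimum, by 5.9 kcal/mol, both in electronic energy in the gas phase. Likewise, set against B3LYP-D3(BJ)/def2-SVP, PBE0-D3(BJ)/def2-TZVP//B3LYP-D3(BJ)/def2-SVP raises the barrier, counted from the reactant at its lowest located minimum, by 3.8 kcal/mol, both in electronic energy in the gas phase. The third comparison is this: set against B3LYP-D3(BJ)/def2-SVP, ωB97X-D/def2-TZVP//B3LYP-D3(BJ)/def2-SVP raises the barrier, counted from the reactant at its lowest located minimum, by 8.6 kcal/mol, both in electronic energy in the gas phase.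

The surrounding medium comes last, with two continuum treatments for each of two solvents. In the first solvent, going from the gas phase to a conductor-like polarizable continuum model of acetonitrile at B3LYP-D3(BJ)/def2-SVP, in electronic energy, lowers the barrier, counted from the reactant at its lowest located minimum, by 1.8 kcal/mol, and going from the gas phase to the SMD (solvation model based on density) continuum model of acetonitrile at B3LYP-D3(BJ)/def2-SVP, in electronic energy, moves the barrier, counted from the reactant at its lowest located minimum, by 0.6 kcal/mol, which counts as about the same. In the second solvent, going from the gas phase to a conductor-like polarizable continuum model of toluene at B3LYP-D3(BJ)/def2-SVP, in electronic energy, moves the barrier, counted from the reactant at its lowest located minimum, by 0.9 kcal/mol, which counts as about the same, and going from the gas phase to the SMD (solvation model based on density) continuum model of toluene at B3LYP-D3(BJ)/def2-SVP, in electronic energy, moves the barrier, counted from the reactant at its lowest located minimum, by 0.6 kcal/mol, which counts as about the same.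

The path ends at the ketene `C=C=O` and the alkene `C=Cc1ccc(Br)cc1`. For this end of the step, the calculation arrives at a reaction energy in electronic energy between the minima at the two ends of the path at B3LYP-D3(BJ)/def2-SVP in the gas phase that comes to 19.0 kcal/mol. The same two ends also have a reaction energy in electronic energy between the minima at the two ends of the path at ωB97M-V/def2-TZVP//B3LYP-D3(BJ)/def2-SVP in the gas phase that comes to 20.9 kcal/mol.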